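`COC(=O)[C:4](/[CH:2]=[N:9]/c1ccncc1)=[N+:3]=[N-:1]`

A methyl ester group sits on C4, and a pyridine ring sits on N9, bound through the carbon opposite its ring nitrogen. C2, which lies between C4 and N9, carries one hydrogen. The reaction as drawn is `COC(=O)[C:4](/[CH:2]=[N:9]/c1ccncc1)=[N+:3]=[N-:1]>>COC(=O)[c:4]1[cH:2][n:9](-c2ccncc2)[n:1][n:3]1`.

The step drawn here, read from left to right, is a ring closure of an alpha-diazoimine to a 1,2,3-triazole.

What is the molecule on the left? It is an open chain. The diazo group hangs on C4, with a formal plus charge on its middle nitrogen, N3, and a formal minus charge on its end nitrogen, N1. C4 is also joined to C2, and C2 is doubly bonded to N9, the imine nitrogen.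

What is the molecule on the right? It is a neutral molecule with a five-membered ring made of three nitrogen atoms and two carbon atoms. The ester group and the pyridine ring are substituents on this ring, and no atom carries a formal charge. N9 is now bonded to three atoms: C2, N1 and the pyridine carbon.

Which bonds are new, and which are gone? N9-N1 forms and closes the ring, joining the end nitrogen of the diazo group to the imine nitrogen. No link between two atoms is lost in the drawing. What changes beyond the new bond is where the double bonds stand. Written with localised double bonds, the ring shows that C2-C4 rises to a double bond and that N9-C2 and N3-C4 each drop to a single bond.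

Reaction energies are differences between the reactant and the product, each at its lowest located minimum; the geometries come from B3LYP-D3(BJ)/def2-SVP and stay the same at both levels; the comparison is of electronic energies in the gas phase.

This step's reaction energy is -12.5 kcal/mol at B3LYP-D3(BJ)/def2-SVP and -10.4 kcal/mol at B3LYP-D3(BJ)/def2-TZVP; that is a shift of +2.1 kcal/mol.

In this class, with 92 steps counted, the median shift is +2.3 kcal/mol and eight of ten fall between +1.9 kcal/mol and +2.8 kcal/mol; among those counted, this step lies inside that span.

On a further step of the class, the reaction energy at B3LYP-D3(BJ)/def2-TZVP is estimated as the one at B3LYP-D3(BJ)/def2-SVP plus 2.3 kcal/mol; the margin is 0.5 kcal/mol (how far the span above reaches from its median); such a margin covers the move from one level to the other and says nothing of the error left at the second.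

Applied to this step, the rule turns -12.5 kcal/mol into -10.2 kcal/mol (plus 2.3 kcal/mol); the calculation at B3LYP-D3(BJ)/def2-TZVP has -10.4 kcal/mol; the difference, 0.2 kcal/mol, is inside the margin.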